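The diene `[CH2:3]=[CH:9][C:2](=[CH2:1])OC` carries a methoxy group on C2, one of its two inner carbons. The other inner carbon, C9, bears only hydrogen, and both ends, C1 and C3, are methylene groups. In the partner `N#C/[CH:6]=[CH:8]\C#N` each carbon of the double bond, C6 and C8, holds one cyano group, and the two cyano groups stand on the same side of that bond.

Which bonds must change to reach `CO[C:2]1=[CH:9][CH2:3][C@@H:6](C#N)[C@@H:8](C#N)[CH2:1]1`? C3-C6 forms and C1-C8 forms. C3-C9 drops to a single bond, as do C2-C1 and C6-C8, while C9-C2 rises to a double bond. The product is a six-membered carbocycle. It keeps the methoxy group on the remaining double bond, and the two cyano groups sit on neighbouring ring carbons.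

What shape does the saddle point have? The optimised structure joins the reacting atoms in a ring of six, in the endo arrangement. That geometry and the minima on both sides were found at B3LYP-D3(BJ)/def2-SVP; every other level named below is a single point on those structures.

How high is the barrier at the geometry's own level? A convention comes before any number: barriers are counted from the separated molecules; unless something else is named they are given in electronic energy, in the gas phase, at B3LYP-D3(BJ)/def2-SVP. The search for the saddle point ends with a barrier in electronic energy above the separated molecules at B3LYP-D3(BJ)/def2-SVP in the gas phase that comes to 10.4 kcal/mol. On the product side the same level yields a reaction energy of -46.4 kcal/mol in electronic energy between the separate, relaxed molecules of the two sides at B3LYP-D3(BJ)/def2-SVP in the gas phase.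

What does the next level make of the same step? Here the climb comes out as a barrier in electronic energy above the separated molecules at M06-2X/def2-TZVP//B3LYP-D3(BJ)/def2-SVP in the gas phase that comes to 16.3 kcal/mol. As for the shift, set against B3LYP-D3(BJ)/def2-SVP, M06-2X/def2-TZVP//B3LYP-D3(BJ)/def2-SVP raises the barrier, counted from the separated molecules, by 6.0 kcal/mol, both in electronic energy in the gas phase. For the whole reaction this level has a reaction energy of -47.7 kcal/mol in electronic energy between the separate, relaxed molecules of the two sides at M06-2X/def2-TZVP//B3LYP-D3(BJ)/def2-SVP in the gas phase.

And the third level? The calculation finds a barrier in electronic energy above the separated molecules at ωB97M-V/def2-TZVP//B3LYP-D3(BJ)/def2-SVP in the gas phase that comes to 17.1 kcal/mol. The whole reaction comes with a reaction energy of -49.7 kcal/mol in electronic energy between the separate, relaxed molecules of the two sides at ωB97M-V/def2-TZVP//B3LYP-D3(BJ)/def2-SVP in the gas phase. How large is the shift of the barrier here? Set against B3LYP-D3(BJ)/def2-SVP, ωB97M-V/def2-TZVP//B3LYP-D3(BJ)/def2-SVP raises the barrier, counted from the separated molecules, by 6.7 kcal/mol, both in electronic energy in the gas phase.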